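Let us begin with what the forecaster could see, and what it could not. It saw the structures, the bonds that change, the level and the medium; it saw no number of the calculation. You sit in the same seat now. Here is the reaction as drawn: `COC(=O)C[C:1]#[N+:9][S-:2].C[C:8](C=O)=[CH2:5]>>COC(=O)C[C:1]1=[N:9][S:2][CH2:5][C@:8]1(C)C=O`. The step drawn here, read from left to right, is a 1,3-dipolar cycloaddition of a nitrile sulfide to an alkene. Partner A is `COC(=O)C[C:1]#[N+:9][S-:2]`, which bears C1, S2 and N9, and partner B is `[CH2:5]=[C:8](C)C=O`, which bears C5 and C8.

What can you read off? On partner A, C1 carries the chain that ends in the ester group. C1 is triply bonded to N9, and N9 holds S2 at the end of the chain. On partner B, C8 carries a methyl group and a formyl group, and it is doubly bonded to the methylene carbon C5. Which bonds must form? Two of them: C1-C8 and S2-C5. C8-C5 drops to a single bond, and the product as drawn shows C1-N9 as a double bond. The product as drawn holds a five-membered ring.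

What would you pencil in from that alone? The forecaster reasoned that the sulfur end would hold the largest share of the filled frontier orbital of the dipole. It also reasoned that C5 would be the electrophilic position of partner B, so the S2-C5 contact should be the more developed one. C1-C8 was expected to lag, since C8 would be turning into a quaternary centre. Does that make S2-C5 the clearly shorter contact? The forecaster argued that a carbon-sulfur bond should be intrinsically longer than a carbon-carbon bond, and that the two distances would end up numerically close. And the place of the saddle point on the path? The forecaster judged the dipole reactive and the step strongly exothermic, so it expected an early transition state. And the barrier? The forecaster reasoned that the complex of the partners would hold some stabilisation, and that part of it would have to be given up on the climb.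

Now turn to the computed path. The path runs in one stage. Which lengths does the saddle point carry? The optimised structure has C1-C8 measuring 2.34 Å at the transition state. The forecast of 2.45 Å for C1-C8 was 0.11 Å too long, which counts as a hit. The same structure has S2-C5 measuring 2.49 Å. For the sulfur contact, the forecast of 2.40 Å for S2-C5 was 0.09 Å too short, which counts as a hit. And in the product? The finished ring has C1-C8 measuring 1.55 Å at the product end of the path and S2-C5 measuring 1.85 Å.

How far have the bonds come at the saddle point? By bond order is meant the Wiberg bond order in the IAO basis, by charge the IAO charge, at B3LYP-D3(BJ)/def2-SVP. You find a bond order of 0.23 for C1-C8 at the transition state and a bond order of 0.39 for S2-C5. The two bonds of the partners that change their order show a bond order of 2.20 for C1-N9 and a bond order of 1.48 for C8-C5. C1-C8 has covered 25% of the way to its product bond order, and S2-C5 has covered 38% of the way to its product bond order. The two forming bonds have made 31% of their change in bond order on average. As to the position on the path, the blind forecast that the transition state would be early holds: the saddle point is early.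

Which way does charge move? Partner A has given up 0.14 e of charge at the transition state, and partner B has taken up 0.14 e of charge at the transition state.

What does all this cost? What follows is electronic energy at B3LYP-D3(BJ)/def2-TZVP on geometries from B3LYP-D3(BJ)/def2-SVP in the gas phase wherever nothing else is named, with each barrier counted from the complex of the two partners. Partner A needs 16.2 kcal/mol of electronic energy to distort partner A into its transition-state shape at B3LYP-D3(BJ)/def2-SVP in the gas phase. Partner B needs 7.3 kcal/mol of electronic energy to distort partner B into its transition-state shape at B3LYP-D3(BJ)/def2-SVP in the gas phase. Against these stands an electronic interaction energy of -25.3 kcal/mol between the two distorted partners at the transition state at B3LYP-D3(BJ)/def2-SVP in the gas phase. Across the whole step the calculation has a reaction energy in electronic energy between the minima at the two ends of the path at B3LYP-D3(BJ)/def2-TZVP//B3LYP-D3(BJ)/def2-SVP in the gas phase that comes to -28.4 kcal/mol. How high is the barrier itself? With the saddle point and the minima on both sides kept as optimised at B3LYP-D3(BJ)/def2-SVP, the barrier in electronic energy above the complex of the two partners in the gas phase comes to 10.0 kcal/mol at B3LYP-D3(BJ)/def2-SVP, 12.8 kcal/mol at M06-2X/def2-TZVP, 11.4 kcal/mol at ωB97M-V/def2-TZVP, 12.8 kcal/mol at ωB97X-D/6-311+G(d,p) and 10.3 kcal/mol at B3LYP-D3(BJ)/def2-TZVP. The blind forecast of 12.0 kcal/mol for the barrier in electronic energy above the complex of the two partners at B3LYP-D3(BJ)/def2-TZVP//B3LYP-D3(BJ)/def2-SVP in the gas phase was 1.7 kcal/mol too high, which counts as a hit. B3LYP-D3(BJ)/def2-TZVP puts this step's reaction energy too high: on the same geometries ωB97M-V/def2-TZVP gives -40.2 kcal/mol.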